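Bonds to make and break, reading from `[cH:5]1[cH:3][cH:4][n:6][n:2][cH:9]1.CS[CH:1]=[CH2:10]>>CS[C@@H:1]1[C@H:9]2[CH:5]=[CH:3][C@H:4]([N:6]=[N:2]2)[CH2:10]1`: C4-C10 and C9-C1 are the two that form, and no bonded pair of atoms comes apart. The step drawn here, read from left to right, is a Diels-Alder reaction of an azine with an alkene or allene.

Left side, two molecules. One is pyridazine, `[cH:5]1[cH:3][cH:4][n:6][n:2][cH:9]1`, a six-membered ring with two adjacent nitrogens, N2 and N6, and four carbons, C3, C4, C5 and C9. The other is methyl vinyl sulfide, `[CH2:10]=[CH:1]SC`, whose carbon-carbon double bond is C10-C1.

Right side, one molecule, `CS[C@H:1]1[CH2:10][C@@H:4]2[CH:3]=[CH:5][C@H:9]1[N:2]=[N:6]2`: a bridged bicycle with C4 and C9 as bridgeheads, linked by three two-atom bridges, N6 and N2, C3 and C5, C10 and C1. Any two of the bridges make up a six-membered ring.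

The ring bonds of pyridazine are redrawn as localised ones. C4-N6 drops to a single bond, as do N2-C9, C3-C4 and C5-C9. N6-N2 rises to a double bond, and C5-C3 rises to a double bond. C10-C1 drops to a single bond.

At the reacting atoms: C1 carries the methylthio group and one hydrogen, and C10 is a methylene end. C4 and C9 are para to each other in the ring, with one hydrogen each. As drawn, the sulfur-bearing C1 is the carbon bonded to C9, and C10 is bonded to C4. C1, C4 and C9 are stereocentres in the product.

Energies, geometries and harmonic frequencies alike come from B3LYP-D3(BJ)/def2-SVP, gas phase; each reaction energy is the difference between the separate, relaxed molecules of the two sides: what the product side has, less what the reactant side has; in this class two molecules become one. This step's reaction energy: -6.6 kcal/mol in electronic energy, -2.7 kcal/mol with zero-point energy; the correction is +3.9 kcal/mol. Zero-point energy is what vibrations hold even at absolute zero; two molecules end as one, so free motion has turned into further vibrations, and the product side holds more zero-point energy. Class aside, over 22,029 computed steps in which two molecules become one, none larger than 28 non-hydrogen atoms, the corrections centre on a median of +4.5 kcal/mol, with four in five between +3.4 kcal/mol and +5.6 kcal/mol; for a similar step of a class not counted here: add 4.5 kcal/mol to its electronic reaction energy; margin 1.1 kcal/mol. That margin comes from the classes counted, most of them cycloadditions, and holds less often outside them. For the 586 steps counted in this class alone the correction has a median of +4.1 kcal/mol and spans +3.6 kcal/mol to +4.6 kcal/mol in four cases of five; this step lies inside that range. The class's rule gives a further step's reaction energy with zero-point energy as its electronic reaction energy plus 4.1 kcal/mol, give or take 0.5 kcal/mol, as far as that range reaches from the median; it is the correction's spread that the margin measures: how accurate the reaction energy is at this level is another matter. On this step, by the count of molecules alone, -6.6 kcal/mol plus 4.5 kcal/mol gives -2.1 kcal/mol, 0.6 kcal/mol from the computed -2.7 kcal/mol: inside the count's margin of 1.1 kcal/mol. By the class's rule the estimate is -6.6 kcal/mol plus 4.1 kcal/mol, or -2.5 kcal/mol: a gap of 0.2 kcal/mol to the computed -2.7 kcal/mol, inside that rule's margin of 0.5 kcal/mol; of the two the class's rule lands nearer.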